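`Clc1ccccc1[C:2]#[N+:7][O-:9].C[C:8]#[C:4]C(F)(F)F`

Both reactions start from the nitrile oxide `Clc1ccccc1[C:2]#[N+:7][O-:9]`, whose carbon C2 carries a chlorophenyl ring and whose oxygen O9 sits on N7. Its partner is an alkyne with a methyl group on C8. On the other alkyne carbon, C4, stands the group that varies: a trifluoromethyl group in `C[C:8]#[C:4]C(F)(F)F` and a bromine atom in `C[C:8]#[C:4]Br`. The trifluoromethyl reaction as drawn is `Clc1ccccc1[C:2]#[N+:7][O-:9].C[C:8]#[C:4]C(F)(F)F>>C[c:8]1[c:2](-c2ccccc2Cl)[n:7][o:9][c:4]1C(F)(F)F`, and the bromo reaction is drawn the same way. C2-C8 forms and O9-C4 forms, and the product holds a ring of five atoms. The varied group stands directly on C4, an atom that gains a bond.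

What should this one change do to the barrier? The forecaster reasoned that a nitrile oxide would react best with an alkyne whose empty orbital lies low. It reasoned that the trifluoromethyl group would pull that orbital down strongly. It thought that this group would also weaken the alkyne's resistance to bending. It reasoned that bromine would withdraw more weakly and that its lone pairs would donate back into the alkyne. The forecaster expected the trifluoromethyl alkyne to have the lower barrier by a moderate margin. Energies are given in electronic energy at ωB97M-V/def2-TZVP//B3LYP-D3(BJ)/def2-SVP in the gas phase and a barrier is counted from the separated molecules, unless something else is named. The blind forecast that the trifluoromethyl member would have the lower barrier holds: the barrier in electronic energy above the separated molecules at ωB97M-V/def2-TZVP//B3LYP-D3(BJ)/def2-SVP in the gas phase for the trifluoromethyl member, 14.8 kcal/mol, is lower than that for the bromo member, 17.3 kcal/mol. Turning to the size of the gap, the blind forecast of 2.0 kcal/mol for the gap by which the trifluoromethyl member would lie below the other, both barriers taken in electronic energy above the separated molecules at ωB97M-V/def2-TZVP//B3LYP-D3(BJ)/def2-SVP in the gas phase, came out 0.5 kcal/mol too small, which counts as a hit. In the calculation, the barrier in electronic energy above the separated molecules at ωB97M-V/def2-TZVP//B3LYP-D3(BJ)/def2-SVP in the gas phase of the trifluoromethyl member lies 2.5 kcal/mol below that of the bromo member.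

What happens at the bond that the change touches? The group sits on C4, and the bond that closes there is O9-C4. O9-C4 at the transition state of the bromo member, 2.30 Å, is longer than that bond at the transition state of the trifluoromethyl member, 2.23 Å.

How does the other new bond compare, and how far has each member come? Bond orders are Wiberg bond orders in the IAO basis, at B3LYP-D3(BJ)/def2-SVP. The two members are about the same in the C2-C8 distance, the mean share of their change in bond order that the two forming bonds have made and the synchronicity, all at the transition state. Within each member the two new bonds can be set beside each other: C2-C8 and O9-C4 are about equally far along at the transition state of the bromo member, and at the transition state of the trifluoromethyl member, C2-C8 and O9-C4 are about equally far along.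

Where on the path does the saddle point lie? The transition state is early in both members.

Where does the step end for each alkyne? The reaction energy in electronic energy between the separate, relaxed molecules of the two sides at ωB97M-V/def2-TZVP//B3LYP-D3(BJ)/def2-SVP in the gas phase for the trifluoromethyl member, -81.4 kcal/mol, is higher than that for the bromo member, -84.9 kcal/mol.

And what of the barriers from the method used for the geometries? The barrier in electronic energy above the separated molecules at B3LYP-D3(BJ)/def2-SVP in the gas phase for the trifluoromethyl member, 11.0 kcal/mol, is lower than that for the bromo member, 13.4 kcal/mol.

Does the O9-C4 distance at the transition state go along with the barrier in this pair?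

In this pair the lower barrier in electronic energy above the separated molecules at ωB97M-V/def2-TZVP//B3LYP-D3(BJ)/def2-SVP in the gas phase goes with the shorter O9-C4 distance at the transition state.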